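The forecaster reasoned at once that a diazo carbon bearing both an ester group and a cyano group should be very electron-poor. Partner A is `COC(=O)[C:3](C#N)=[N+:4]=[N-:9]`, which bears C3, N4 and N9, and partner B is `[CH2:5]=[CH:8]NC(C)=O`, which bears C5 and C8. In the drawn structures, C3 carries the ester group and the cyano group, C8 carries the amide nitrogen, and C5 is the methylene end of the alkene. Two bonds form, C3-C5 and N9-C8, and they close a five-membered ring of C3, N4, N9, C8 and C5. C3-N4 drops to a single bond, and C5-C8 drops to a single bond as well.

The forecaster assumed, probably mistakenly, that the empty orbital of the diazo compound should be concentrated on C3; in such compounds that orbital usually lies mainly on the diazo nitrogens. It reasoned that the amide nitrogen should push density onto C5. The forecaster expected the filled orbital of the enamide and the empty orbital of the diazo compound to carry the main interaction. From this strong polarity it expected the two new bonds to develop very unevenly at the transition state. On that picture of the orbitals, C3-C5 should carry the charge transfer and stand well advanced. N9-C8 should be only loosely formed, with the ring closing behind the first bond. The forecaster judged that the pairing of a doubly activated dipole with a donor-substituted alkene should ease the barrier. It argued that a strongly exothermic step forming two sigma bonds should reach its transition state early along the path.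

The calculation takes up the same pair of molecules. Unless something else is named, an energy here is an enthalpy at ωB97M-V/def2-TZVP on geometries from B3LYP-D3(BJ)/def2-SVP in the gas phase, and a barrier is counted from the separated molecules. The path runs in one stage. The frontier orbitals come next: partner A has the HOMO of partner A at -7.4 eV at B3LYP-D3(BJ)/def2-SVP and the LUMO of partner A at -2.9 eV at B3LYP-D3(BJ)/def2-SVP. Partner B has the HOMO of partner B at -6.2 eV at B3LYP-D3(BJ)/def2-SVP and the LUMO of partner B at -0.2 eV at B3LYP-D3(BJ)/def2-SVP. Pairing the filled orbital of one molecule with the empty orbital of the other, the gap from the HOMO of partner B to the LUMO of partner A at B3LYP-D3(BJ)/def2-SVP, 3.3 eV, is smaller than the gap from the HOMO of partner A to the LUMO of partner B at B3LYP-D3(BJ)/def2-SVP, 7.2 eV. Between the two ends of the step lies a -26.3 kcal/mol reaction energy in enthalpy between the separate, relaxed molecules of the two sides at ωB97M-V/def2-TZVP//B3LYP-D3(BJ)/def2-SVP in the gas phase.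

The energy of the saddle point can be split into the cost of reshaping each molecule and the attraction between the reshaped pair. The electronic distortion energy of partner A at B3LYP-D3(BJ)/def2-SVP in the gas phase, 30.1 kcal/mol, is larger than that of partner B, 11.3 kcal/mol. The 30.1 kcal/mol of electronic energy to distort partner A, the 11.3 kcal/mol of electronic energy to distort partner B and the electronic interaction energy of -26.8 kcal/mol between them add up to the barrier of 14.6 kcal/mol in electronic energy above the separated molecules at B3LYP-D3(BJ)/def2-SVP in the gas phase. The step comes with a 21.9 kcal/mol barrier in enthalpy above the separated molecules at ωB97M-V/def2-TZVP//B3LYP-D3(BJ)/def2-SVP in the gas phase, and the blind forecast of 9.0 kcal/mol for the barrier in enthalpy above the separated molecules at ωB97M-V/def2-TZVP//B3LYP-D3(BJ)/def2-SVP in the gas phase lies 12.9 kcal/mol under the calculated value.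

The geometry of the saddle point is the next question. The optimised structure has a C3-C5 distance of 2.14 Å at the transition state, and the forecast of 2.22 Å for C3-C5 is 0.08 Å longer than the calculated value and counts as a hit. Turning to the other ring closure, the same structure shows an N9-C8 distance of 2.21 Å, and the forecast of 2.62 Å for N9-C8 is 0.41 Å longer than the calculated value. The path ends at a C3-C5 distance of 1.55 Å at the product end of the path and an N9-C8 distance of 1.51 Å.

Charges and bond orders describe the same saddle point in electronic terms. By bond order is meant the Wiberg bond order in the IAO basis, by charge the IAO charge, at B3LYP-D3(BJ)/def2-SVP. For the atoms C3 and C5, the calculation has C3 with a charge of -0.14 e at the reactant end of the path and C5 with a charge of -0.34 e. At the saddle point the same atoms show C3 with a charge of -0.04 e at the transition state and C5 with a charge of -0.28 e. For N9 and C8, the starting values are N9 with a charge of -0.03 e at the reactant end of the path and C8 with a charge of -0.05 e. The saddle point has N9 with a charge of -0.07 e at the transition state and C8 with a charge of -0.05 e.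

The two bonds of the ring closure appear as C3-C5 with a bond order of 0.40 and N9-C8 with a bond order of 0.35. The three bonds of the old framework stand as C3-N4 with a bond order of 1.12, C5-C8 with a bond order of 1.44 and N4-N9 with a bond order of 2.26. On the scale from reactants to product, C3-C5 has covered 42% of the way to its product bond order, and N9-C8 has covered 37% of the way to its product bond order. On average the two forming bonds stand at 40% of their change in bond order, with a synchronicity of 0.94 at the transition state. The new bonds thus develop more evenly than the forecaster expected. As to where the transition state lies on the path, the blind forecast that the transition state would be early holds: the transition state is early.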